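Bonds to make and break in `C[C:9](C)([CH3:2])[N+:5](C)(C)[O-:3]>>C[C:9](C)=[CH2:2].C[N:5](C)[OH:3]`: H2-O3 forms, and H2-C2 and C9-N5 break. The step drawn here, read from left to right, is a Cope elimination.

Note to self on what the reactant is: a single neutral amine oxide with a tert-butyl group on nitrogen. The formal charges sit side by side, plus on N5 and minus on O3. N5 has four bonds, to O3, to C9 and to two methyl groups. O3 is bonded to N5 alone and carries no hydrogen in the reactant. C9 is the quaternary carbon of the tert-butyl group: it bears N5, C2 and two methyl groups. C2 is simply one of the three equivalent methyl carbons on C9, picked out by the labels, and H2 is one of its three hydrogens.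

Reading along the connectivity gives the chain H2, C2, C9, N5, O3, with the atoms that change at its two ends and in between. H2 starts on carbon and ends on oxygen, inside the one molecule. The two methyl groups on N5 and the two on C9 appear in no bond change.

One molecule gives two. In isobutene, C2-C9 rises to a double bond, with C2 as a methylene end and C9 holding its two methyl groups. In dimethylhydroxylamine, the new H2-O3 bond makes a hydroxyl group on N5, which now bears no formal charge.

Gas phase, electronic energies, barriers from the reactant at its lowest located minimum; the geometries come from B3LYP-D3(BJ)/def2-SVP. From B3LYP-D3(BJ)/def2-SVP to B3LYP-D3(BJ)/def2-TZVP this step's barrier goes from 16.8 kcal/mol to 19.3 kcal/mol: by +2.5 kcal/mol. The 58 steps of its class computed alike show +2.9 kcal/mol in the median for that change, eight of ten between +1.7 kcal/mol and +3.7 kcal/mol: this step lies inside that span. In eight of ten or more of these steps the class's median, added to the barrier at B3LYP-D3(BJ)/def2-SVP, gave the barrier at B3LYP-D3(BJ)/def2-TZVP to within 1.2 kcal/mol: on a next step of the class computed alike allow for that much. For this step too the sum came within the allowance: 19.7 kcal/mol, 0.4 kcal/mol from its barrier at B3LYP-D3(BJ)/def2-TZVP. B3LYP-D3(BJ)/def2-TZVP puts this step's barrier too low: on the same geometries ωB97M-V/def2-TZVP gives 27.1 kcal/mol.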